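Which bonds change between the labelled atoms in the reaction below, and what barrier does the calculation give for the step?

In the reactant `COc1ccc([C:2]2=[CH:3][C:7](=[O:4])[C:5](=[O:10])[N:8]2C)cc1`, N8 carries a methyl group, and C2, its neighbour in the ring, carries a para-methoxyphenyl group. C3 carries one hydrogen. C7 and C5 are neighbouring carbonyl carbons, with O4 on C7 and O10 on C5. The ring has five atoms: C2, C3, C7, C5 and N8. The reaction as drawn is `COc1ccc([C:2]2=[CH:3][C:7](=[O:4])[C:5](=[O:10])[N:8]2C)cc1>>COc1ccc(/[C:2]([CH:3]=[C:7]=[O:4])=[N:8]\C)cc1.[C-:5]#[O+:10]`. The step drawn here, read from left to right, is a loss of carbon monoxide from a pyrrole-2,3-dione to an imidoylketene.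

The reactant holds an amide unit, in which N8 is bonded to C5 and C5 bears O10. It also holds a ketone at C7 and a ring double bond between C2 and C3, with N8 attached at C2. C5 has three partners: N8, C7 and O10.

Two ring bonds break, N8-C5 and C5-C7, and both of them end at C5. C5 leaves the ring with O10 as its sole partner, and C5-O10 rises to a triple bond in carbon monoxide, `[C-]#[O+]`. No new bond forms between atoms that were apart in the reactant, and every other change is one of bond order. N8-C2 rises to a double bond, C3-C2 drops to a single bond, and C7-C3 rises to a double bond.

The open-chain product `COc1ccc(/[C:2]([CH:3]=[C:7]=[O:4])=[N:8]\C)cc1` has an imine at N8-C2, with the methyl group on N8 and the para-methoxyphenyl group on C2. Its new ketene end has C7 doubly bonded to both C3 and O4, and C3 bears its hydrogen.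

The geometries come from B3LYP-D3(BJ)/def2-SVP; the barriers, electronic energies in the gas phase, count from the reactant at its lowest located minimum. Between B3LYP-D3(BJ)/def2-SVP and B3LYP-D3(BJ)/def2-TZVP this step's barrier moves by -4.6 kcal/mol: from 46.0 kcal/mol to 41.4 kcal/mol. Of its class 84 steps are computed alike: for them that move has a median of -4.9 kcal/mol, and eight of ten lie between -5.8 kcal/mol and -4.6 kcal/mol: this step lies at the upper edge of that span. A next step of this class computed alike: its barrier at B3LYP-D3(BJ)/def2-SVP plus the class's median, give or take 0.9 kcal/mol, is what to expect at B3LYP-D3(BJ)/def2-TZVP: it held in eight of ten or more of these steps. For this step the sum is 41.1 kcal/mol and the barrier at B3LYP-D3(BJ)/def2-TZVP 41.4 kcal/mol: 0.3 kcal/mol apart, within the allowance.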